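`C=CC[N:7]=[N+:1]=[N-:2].CC[C:3](C)=[CH2:4]`

An allyl group sits on N7 of the azide; C3 of the alkene bears a methyl and an ethyl group, and C4 next to it is a methylene end: `C=CC[N:7]=[N+:1]=[N-:2].CC[C:3](C)=[CH2:4]>>C=CC[N:7]1[N:1]=[N:2][CH2:4][C@:3]1(C)CC`. As drawn, from left to right, this step is a 1,3-dipolar cycloaddition of an azide to an alkene.

What stands on each side? On the left are two molecules: the azide `C=CC[N:7]=[N+:1]=[N-:2]`, a chain N7, N1, N2 in which N1 carries the positive formal charge and N2 the negative one, and the alkene `[CH2:4]=[C:3](C)CC`, whose double bond joins C3 and C4. On the right stands one molecule, `C=CC[N:7]1[N:1]=[N:2][CH2:4][C@:3]1(C)CC`, with no formal charges and a ring of five atoms: N7, N1, N2, C4, C3.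

Which bonds are new? Two bonds form, N7-C3 and N2-C4. The nitrogen with the allyl group meets the alkene carbon with the methyl and ethyl groups, and the end nitrogen meets the methylene end.

Which bonds are gone as drawn? C3-C4 drops to a single bond, and N7-N1 drops to a single bond.

What does C3 carry in the product? It bears four different groups, two of them ring atoms, and the drawing gives it one defined configuration.

The geometries come from B3LYP-D3(BJ)/def2-SVP and stay the same at both levels; each reaction energy is taken between the separate, relaxed molecules of the two sides; the comparison is of electronic energies in the gas phase. For this step the calculation gives a reaction energy of -28.8 kcal/mol at B3LYP-D3(BJ)/def2-SVP and of -31.3 kcal/mol at ωB97M-V/def2-TZVP; that is a shift of -2.5 kcal/mol. In this class, with 636 steps counted, shifts run from -3.9 kcal/mol to -1.6 kcal/mol in eight cases of ten, with a median of -2.8 kcal/mol; this step is among those counted and lies inside that span. Given a further step of the class, the class's rule gives its reaction energy at ωB97M-V/def2-TZVP as the one at B3LYP-D3(BJ)/def2-SVP less 2.8 kcal/mol, with a margin of 1.2 kcal/mol (how far the span above reaches from its median); such a margin covers the move from one level to the other and says nothing of the error left at the second. For this step the rule yields -28.8 kcal/mol less 2.8 kcal/mol, that is -31.6 kcal/mol; the value computed at ωB97M-V/def2-TZVP is -31.3 kcal/mol, 0.3 kcal/mol away, inside the margin.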